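Two bonds have to be made in `O=c1o[cH:7][cH:6][cH:2][cH:4]1.COC(=O)[C:3](SC)=[CH2:5]>>COC(=O)[C@@:3]1(SC)[C@@H:7]2OC(=O)[C@@H:4]([CH:2]=[CH:6]2)[CH2:5]1`: C4-C5 and C7-C3. The step drawn here, read from left to right, is a Diels-Alder reaction of a 2-pyrone with an alkene. The pyrone `O=c1[cH:4][cH:2][cH:6][cH:7]o1` is a six-membered lactone ring: the ring oxygen links the carbonyl carbon to C7, and the ring carbons run from C7 through C6 and C2 to C4, which is bonded to the carbonyl carbon. As drawn, the double bonds C6-C7 and C4-C2 are joined by the single bond C2-C6. C7 carries the ring oxygen and a hydrogen; C4 carries the carbonyl carbon and a hydrogen. The alkene `[CH2:5]=[C:3](SC)C(=O)OC` has the double bond C5-C3: C5 is a methylene end, and C3 bears a methyl ester group and a methylthio group. In the step, C6-C7, C4-C2 and C5-C3 each drop to a single bond, and C2-C6 rises to a double bond. The product `COC(=O)[C@:3]1(SC)[CH2:5][C@@H:4]2[CH:2]=[CH:6][C@H:7]1OC2=O` has a new six-membered carbocycle made up of C3, C7, C6, C2, C4 and C5, and the lactone's oxygen and carbonyl carbon now form a bridge between C7 and C4. C3 is now a quaternary centre, bonded to C7, C5, the ester group and the methylthio group. Both barriers are electronic energies in the gas phase, counted from the separated molecules, on geometries from B3LYP-D3(BJ)/def2-SVP. This step's barrier is 18.2 kcal/mol at M06-2X/def2-TZVP and 18.6 kcal/mol at ωB97M-V/def2-TZVP: it moves by +0.4 kcal/mol. The class's own record, 180 steps computed alike: a median move of +0.1 kcal/mol, eight of ten from -0.3 kcal/mol to +0.4 kcal/mol: this step lies at the upper edge of that span. In the median the class hardly moves, by +0.1 kcal/mol: what matters is the allowance; what carries over to a next step computed alike is the barrier at M06-2X/def2-TZVP plus the class's median, with an allowance of 0.4 kcal/mol, as an estimate of the barrier at ωB97M-V/def2-TZVP: in the class itself that held for eight of ten or more of the steps. With nothing added this step's barriers at M06-2X/def2-TZVP and at ωB97M-V/def2-TZVP lie 0.4 kcal/mol apart; the class's median added gives a sum of 18.3 kcal/mol, 0.3 kcal/mol away: within the allowance. This step is itself among the 180 steps counted.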